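`CS[C:4](=[S:9])[O:2][c:1]1cccc(-c2ccccc2F)c1`

Groups at the reacting atoms first: C4 carries a methylthio group, is double-bonded to S9 and single-bonded to O2, and O2 links it to C1, a carbon of an aryl ring, in `CS[C:4](=[S:9])[O:2][c:1]1cccc(-c2ccccc2F)c1>>CS[C:4]([S:9][c:1]1cccc(-c2ccccc2F)c1)=[O:2]`. As drawn, from left to right, this step is a 1,3 shift of an aryl group from oxygen to sulfur in O-aryl thiono compounds.

Left side: the reactant is a dithiocarbonate ester with its one oxygen, O2, between C4 and the aryl ring. S9 is terminal, bonded to C4 alone. In this molecule S9 lies three bonds from C1, along the chain through C4 and O2. C1 has two ring neighbours, both aromatic carbons bearing hydrogen, and O2 as its substituent. Meta to C1 on that ring stands a second aryl ring, a phenyl with a fluorine on the carbon next to the bond between the two rings.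

Right side: the product is a dithiocarbonate as well, with C4 now a carbonyl carbon, double-bonded to O2 and single-bonded to S9 and to the sulfur of the methylthio group. O2 is terminal here, bonded to C4 alone. S9 bridges C4 and C1, and the aryl ring hangs on sulfur.

The bonds of the drawing: C1-S9 forms, a new bond between ring carbon and sulfur, and C1-O2 breaks. O2-C4 rises to a double bond. C4-S9 drops to a single bond.

The energies are electronic, in the gas phase; a reaction energy is the difference between the reactant and the product, each at its lowest located minimum; the two levels differ in how the energy is computed, not in the structures: the geometries are those of B3LYP-D3(BJ)/def2-SVP. The reaction energy of this step is -14.3 kcal/mol at M06-2X/def2-TZVP, -15.3 kcal/mol at ωB97M-V/def2-TZVP, a shift of -1.0 kcal/mol. Within the class, over 253 counted steps, shifts run from -1.5 kcal/mol to -1.1 kcal/mol in eight cases of ten, with a median of -1.2 kcal/mol; this step, one of those counted, lies over that span. For a further step of this class, the estimate of the reaction energy at ωB97M-V/def2-TZVP is the value at M06-2X/def2-TZVP less 1.2 kcal/mol; 0.3 kcal/mol is the margin, that span's farthest reach from its median; it is the shift's spread that the margin measures: how near either level comes to the true value is another matter. For this step the rule yields -14.3 kcal/mol less 1.2 kcal/mol, that is -15.5 kcal/mol, against -15.3 kcal/mol at ωB97M-V/def2-TZVP, a gap of 0.2 kcal/mol, inside the margin; without the median shift the two values lie 1.0 kcal/mol apart; since the margin is the span's longer side, a step beyond the end nearer the median can still lie inside it.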